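What do the structures settle before any energy is asked for? Here is the step as drawn: `Clc1ccc(C[C:5]#[CH:6])cc1.C[S:9][OH:2]>>C[S@:9](/[CH:6]=[CH:5]/Cc1ccc(Cl)cc1)=[O:2]`. C6 is the alkyne end and carries one hydrogen. C5, the inner alkyne carbon, carries a methylene group joined to a chlorophenyl ring. On the other partner, S9 carries a methyl group and O2, and O2 carries H2. Two bonds form, C5-H2 and C6-S9, and O2-H2 breaks. C5-C6 is drawn triple on the left and double on the right. The sulfur-oxygen link is drawn single on the left and double on the right.

The step drawn here, read from left to right, is a syn addition of a sulfenic acid to an alkyne over five centres, giving the vinyl sulfoxide.

The drawing stops there. How high is the saddle point, in which kind of energy, and above what? Each of these has to be pinned down before a figure can mean anything.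

Barriers are counted from the separated molecules; unless something else is named they are given in electronic energy, in the gas phase, at ωB97M-V/def2-TZVP//B3LYP-D3(BJ)/def2-SVP. The saddle point of this step carries a barrier in electronic energy above the separated molecules at ωB97M-V/def2-TZVP//B3LYP-D3(BJ)/def2-SVP in the gas phase that comes to 16.1 kcal/mol.

A sceptic asks next what that figure leaves out, beginning with vibration. Zero-point energy is the vibrational energy that a molecule retains even in its lowest quantum state. With that term included, the step has a barrier in electronic energy with zero-point energy above the separated molecules at ωB97M-V/def2-TZVP//B3LYP-D3(BJ)/def2-SVP in the gas phase that comes to 15.0 kcal/mol. What happens once thermal terms enter? For enthalpy, the step has a barrier in enthalpy above the separated molecules at ωB97M-V/def2-TZVP//B3LYP-D3(BJ)/def2-SVP in the gas phase that comes to 14.4 kcal/mol. And for free energy? The harmonic treatment yields a barrier in free energy (harmonic, 1 atm) above the separated molecules at ωB97M-V/def2-TZVP//B3LYP-D3(BJ)/def2-SVP in the gas phase that comes to 27.0 kcal/mol. Does the handling of the low modes matter? Handled after Grimme, they yield a barrier in free energy (low modes after Grimme, 1 atm) above the separated molecules at ωB97M-V/def2-TZVP//B3LYP-D3(BJ)/def2-SVP in the gas phase that comes to 28.1 kcal/mol. The standard state is the remaining choice, and with it the step has a barrier in free energy (low modes after Grimme, 1 M) above the separated molecules at ωB97M-V/def2-TZVP//B3LYP-D3(BJ)/def2-SVP in the gas phase that comes to 26.2 kcal/mol.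

Each of these figures starts from the separated molecules. Must the count begin there? The two partners also form a complex at the reactant end of the path, and that minimum is a starting point of its own. From that complex the step has a barrier in electronic energy above the complex of the two partners at ωB97M-V/def2-TZVP//B3LYP-D3(BJ)/def2-SVP in the gas phase that comes to 22.9 kcal/mol. The free-energy counterpart is a barrier in free energy (low modes after Grimme, 1 M) above the complex of the two partners at ωB97M-V/def2-TZVP//B3LYP-D3(BJ)/def2-SVP in the gas phase that comes to 21.6 kcal/mol.

How far apart do the two zeros lie on the level used for the geometries? Counted from the complex of the two partners the barrier in electronic energy at B3LYP-D3(BJ)/def2-SVP in the gas phase is 10.6 kcal/mol higher than counted from the separated molecules. One caution: in a basis of this size each partner borrows the other's basis functions once the two are close, which lowers the complex and the transition state by a few kcal/mol against the separated molecules (basis-set superposition).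

One question remains: where does the step lead? The path ends with a reaction energy of -15.2 kcal/mol in electronic energy between the minima at the two ends of the path at B3LYP-D3(BJ)/def2-SVP in the gas phase. It also shows a reaction energy of -23.9 kcal/mol in electronic energy between the minima at the two ends of the path at ωB97M-V/def2-TZVP//B3LYP-D3(BJ)/def2-SVP in the gas phase.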